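`[Pd+:6]<-1<-2(<-[P:2](C)(CC[P:3]1(C)C)C)([c:4]1cc(ccc1F)-n1nnc3sc(c(C)c3c1=O)C)<-[CH:5](=[CH2:1]2)C#N`

I begin with the aryl group, bound to Pd6 through C4. One neighbour of C4 in this ring carries fluorine, and the other carries only hydrogen. On the carbon para to the fluorine sits a nitrogen of a triazinone, with a carbonyl in that ring. The triazinone is fused to a thiophene with methyl groups on it. Beside the aryl group on Pd6 lies the alkene C5-C1, held side-on. C5 carries a nitrile, and C1 is a methylene. I draw the step.

`[Pd+:6]<-1<-2(<-[P:2](C)(CC[P:3]1(C)C)C)([c:4]1cc(ccc1F)-n1nnc3sc(c(C)c3c1=O)C)<-[CH:5](=[CH2:1]2)C#N>>[Pd+:6]<-1<-23(<-[P:3](CC[P:2]1(C)C)(C)C)<-[cH]1[c:4]2([CH2:1][C@H:5]3C#N)c(F)ccc1-n1c(=O)c2c(nn1)sc(C)c2C`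

The change drawn is an insertion of an alkene into a bond between cationic palladium and an aryl carbon. At the start Pd6 carries bis(dimethylphosphino)ethane. Geometries and energies stem from the neural network potential OrbMol v2. The complex is a singly charged cation, taken without a counterion. This is a single step of the cycle, from a complex taken as already formed. In the drawing C4-C1 forms while Pd6-C1 breaks, Pd6-C4 loosens and C5-C1 drops to a single bond. I read the far side of the drawing too. There C1 links C4 to C5, and C5 keeps its nitrile and sits on Pd6.

The drawing leaves me with questions. Which atoms stand opposite which on the metal? Must the alkene turn before it can react? Where does the ring go once it has moved? How far apart are C4 and C1 when the climb tops out, and does Pd6 let go of C1 early or late?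

I take them in order. At the start C4 stands across Pd6 from P3, at the end C5 from P2; forms with the ligands rearranged were left out. At the start the alkene already lies in the plane of the other ligands, and the cost of turning it from an upright form is not counted. The ring that moved stays on Pd6 at the end, side-on through C4 and its neighbour.

Now I follow the carbon framework. C4-C1 moves from 2.65 Å at the start to 2.03 Å at the saddle and to 1.52 Å at the end. C5-C1 goes from 1.36 Å at the start to 1.43 Å in the transition structure and to 1.53 Å at the end. At the start the angle C4-Pd6-C5 is 107°, at the transition state 91°.

Then I look at the atoms on the metal. Pd6-C4 moves from 2.07 Å at the start to 2.13 Å at the saddle. Pd6-C1 is 2.34 Å at the start, 2.33 Å at the saddle and 2.74 Å at the end. Pd6-C5 passes from 2.14 Å at the saddle to 2.09 Å at the end.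

I finish the shape with the phosphorus atoms. At the start Pd6-P3 is 2.36 Å, at the saddle point 2.29 Å, at the end 2.25 Å. At the start Pd6-P2 is 2.27 Å, at the saddle point 2.29 Å, at the end 2.36 Å.

OrbMol v2 imitates ωB97M-V/def2-TZVPD, and a small network trained at this level on like steps corrected its electronic energies. What does the climb cost, and how far down does the end lie? Barriers count from the first minimum, in gas-phase electronic energy, except where stated. I read off a 7.8 kcal/mol barrier in electronic energy. The barrier rests on one starting conformer. I write down 8.0 kcal/mol as the free energy of activation at 298 K and one atmosphere (Grimme's treatment of low modes). The second minimum sits 18.6 kcal/mol below the first in electronic energy. The free energy of the step at 298 K comes to -17.3 kcal/mol. I also note a return barrier of 26.4 kcal/mol in electronic energy. The correction enters the electronic energy only, and the thermal terms are the potential's own.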